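`C[Si](C)(C)[C:3](=[CH2:6])[CH2:7][O:2][S@@:5](C)=O`

A trimethylsilyl group sits on C3, the middle carbon of the allyl unit in `C[Si](C)(C)[C:3](=[CH2:6])[CH2:7][O:2][S@@:5](C)=O>>C[Si](C)(C)[C:3]([CH2:6][S@:5](C)(=O)=[O:2])=[CH2:7]`. C3 is joined to C6 by a double bond and to C7 by a single bond. C7 carries O2, and O2 is bonded to S5, which bears a methyl group and a second oxygen. Reading the two sides, C6-S5 forms, C7-O2 breaks, C3-C7 rises to a double bond, O2-S5 rises to a double bond, and C6-C3 drops to a single bond. At the transition state the reacting atoms O2, S5, C6, C3 and C7 form a ring of five atoms.

The step drawn here, read from left to right, is a [2,3] rearrangement of an allyl sulfinate to an allyl sulfone.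

The forecaster reasoned that a strong carbon-oxygen bond had to break while a new carbon-sulfur bond formed at a sulfur changing from pyramidal to tetrahedral. It thought that these demands would fix the height of the barrier. The forecaster argued that the step traded a sulfur-oxygen single bond and a carbon-oxygen single bond for a carbon-sulfur bond and a strong sulfur-oxygen double bond. The sulfone was expected to be markedly more stable, so the step should run downhill.

As for the energies, what follows is electronic energy at ωB97M-V/def2-TZVP on geometries from B3LYP-D3(BJ)/def2-SVP in the gas phase wherever nothing else is named, with each barrier counted from the reactant at its lowest located minimum. For the height of the climb, the calculation gives a 34.6 kcal/mol barrier in electronic energy above the reactant at its lowest located minimum at ωB97M-V/def2-TZVP//B3LYP-D3(BJ)/def2-SVP in the gas phase. The blind forecast of 29.0 kcal/mol for the barrier in electronic energy above the reactant at its lowest located minimum at ωB97M-V/def2-TZVP//B3LYP-D3(BJ)/def2-SVP in the gas phase was 5.6 kcal/mol too low. A second starting point enters with the path itself, which carries a 34.6 kcal/mol barrier in electronic energy above the minimum at the reactant end of the path at ωB97M-V/def2-TZVP//B3LYP-D3(BJ)/def2-SVP in the gas phase.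

The same saddle point can also be priced at other levels. On the geometries optimised at B3LYP-D3(BJ)/def2-SVP, the saddle point's and those of the minima on both sides, the barrier in electronic energy above the reactant at its lowest located minimum in the gas phase comes to 33.7 kcal/mol at B3LYP-D3(BJ)/def2-SVP, 27.0 kcal/mol at B3LYP-D3(BJ)/def2-TZVP, 35.9 kcal/mol at M06-2X/def2-TZVP, 35.1 kcal/mol at PBE0-D3(BJ)/def2-SVP and 34.6 kcal/mol at ωB97M-V/def2-TZVP. In a first comparison, going from B3LYP-D3(BJ)/def2-SVP to B3LYP-D3(BJ)/def2-TZVP//B3LYP-D3(BJ)/def2-SVP, in electronic energy in the gas phase, lowers the barrier, counted from the reactant at its lowest located minimum, by 6.7 kcal/mol. In a second, going from B3LYP-D3(BJ)/def2-SVP to M06-2X/def2-TZVP//B3LYP-D3(BJ)/def2-SVP, in electronic energy in the gas phase, raises the barrier, counted from the reactant at its lowest located minimum, by 2.2 kcal/mol. In a third, going from B3LYP-D3(BJ)/def2-SVP to PBE0-D3(BJ)/def2-SVP//B3LYP-D3(BJ)/def2-SVP, in electronic energy in the gas phase, raises the barrier, counted from the reactant at its lowest located minimum, by 1.4 kcal/mol.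

Continuum solvent enters last. In one pair of models, going from the gas phase to a conductor-like polarizable continuum model of acetonitrile at B3LYP-D3(BJ)/def2-SVP, in electronic energy, lowers the barrier, counted from the reactant at its lowest located minimum, by 2.9 kcal/mol, and going from the gas phase to the SMD (solvation model based on density) continuum model of acetonitrile at B3LYP-D3(BJ)/def2-SVP, in electronic energy, lowers the barrier, counted from the reactant at its lowest located minimum, by 2.3 kcal/mol. In the other pair, going from the gas phase to a conductor-like polarizable continuum model of toluene at B3LYP-D3(BJ)/def2-SVP, in electronic energy, lowers the barrier, counted from the reactant at its lowest located minimum, by 1.5 kcal/mol, and going from the gas phase to the SMD (solvation model based on density) continuum model of toluene at B3LYP-D3(BJ)/def2-SVP, in electronic energy, moves the barrier, counted from the reactant at its lowest located minimum, by 0.9 kcal/mol, which counts as about the same.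

What remains is where the step leads. The step ends with a -12.7 kcal/mol reaction energy in electronic energy between the separate, relaxed molecules of the two sides at ωB97M-V/def2-TZVP//B3LYP-D3(BJ)/def2-SVP in the gas phase. The blind forecast of -22.0 kcal/mol for the reaction energy in electronic energy between the separate, relaxed molecules of the two sides at ωB97M-V/def2-TZVP//B3LYP-D3(BJ)/def2-SVP in the gas phase was 9.3 kcal/mol too low. The path shows a -11.2 kcal/mol reaction energy in electronic energy between the minima at the two ends of the path at ωB97M-V/def2-TZVP//B3LYP-D3(BJ)/def2-SVP in the gas phase. The path also has a 3.5 kcal/mol reaction energy in electronic energy between the minima at the two ends of the path at B3LYP-D3(BJ)/def2-SVP in the gas phase.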